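Two bonds have to break in `O=[c:8]1[o:9][c:4](-c2ccc(-c3ccc(F)cc3)s2)[n:1][s:7]1>>O=[C:8]=[O:9].Fc1ccc(-c2ccc([C:4]#[N+:1][S-:7])s2)cc1`: C4-O9 and S7-C8. As drawn, from left to right, this step is a loss of carbon dioxide from a 1,3,4-oxathiazol-2-one to a nitrile sulfide.

The reactant is a single molecule, and its ring has five atoms: C8, O9, C4, N1 and S7, in that order around the ring. C8 is the carbonyl carbon: it carries an exocyclic oxygen, doubly bonded and without a label, and its two ring neighbours are O9 and S7. C4 stands between O9 and N1, and it is the one ring atom that carries a carbon substituent. That substituent is a thiophene ring, attached at a carbon next to the thiophene sulfur. The other carbon next to that sulfur carries a phenyl ring with fluorine para to the link. These two outer rings appear unchanged on the product side, and neither holds a labelled atom. N1 bears nothing outside the ring, and S7 likewise.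

Breaking C4-O9 and S7-C8 cuts the ring at two places and divides it into two fragments: C8 and O9 with the carbonyl oxygen, and C4, N1 and S7 with the thiophene and phenyl rings. No bond forms between atoms that were apart in the reactant. C8-O9 rises to a double bond, and C8 now holds two doubly bonded oxygens in carbon dioxide. C4-N1 rises to a triple bond, so C4 bears the thiophene ring and N1 alone. N1 carries a formal positive charge, and S7, now terminal and bonded to N1 alone, a formal negative charge.

Both barriers are electronic energies in the gas phase, counted from the reactant at its lowest located minimum, on geometries from B3LYP-D3(BJ)/def2-SVP. +8.3 kcal/mol: by so much this step's barrier moves from B3LYP-D3(BJ)/def2-SVP, 33.8 kcal/mol, to ωB97M-V/def2-TZVP, 42.1 kcal/mol. Over 97 steps of the class, computed alike, that change has a median of +7.5 kcal/mol; its middle eight tenths run from +6.5 kcal/mol to +8.0 kcal/mol: this step lies over the upper end of that span. What to allow for on a next step of this class computed alike: 1.0 kcal/mol around the barrier at B3LYP-D3(BJ)/def2-SVP with the class's median added, as in eight of ten or more of these steps. For this step too the sum came within the allowance: 41.3 kcal/mol, 0.8 kcal/mol from its barrier at ωB97M-V/def2-TZVP.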